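The groups at the reacting atoms can be read straight off the drawing: `[CH2:3]=[CH2:8].[H]/N=C\[C:5](=N/[H])[NH:7]C>>[H]/N=C\[C:5](=N/[H])[CH2:3][CH2:8][NH:7]C`. The steps of one class all share one pattern of changing bonds between the same elements; in this step a carbon-carbon bond forms, a carbon-nitrogen bond forms, a carbon-nitrogen bond breaks and a carbon-carbon double bond becomes a single bond; the members are steps that start from two molecules, taken from a public data set and computed anew. For the class it counts which bonds change and which of them share an atom, nothing else in the molecules; no member has more than 10 non-hydrogen atoms. Ethene carries hydrogens alone: C3 and C8 are two methylene ends, each with two hydrogens, and the drawing gives nothing that tells one end from the other. The partner is an amidine with an extra imine group on its central carbon. That central carbon, C5, carries no hydrogen. It has a double bond to a nitrogen bearing one hydrogen, a single bond to the nitrogen N7, and a single bond to a carbon bearing one hydrogen, which is itself double-bonded to another nitrogen with one hydrogen. N7 carries one hydrogen and a methyl group. The ethene unit ends up inserted into the carbon-nitrogen bond at C5: N7-C5 breaks, C3-C5 forms as a new bond, C8-N7 forms as a new bond, and C8-C3 drops to a single bond. At the saddle point the reacting atoms C3, C5, N7 and C8 form a ring of four atoms. What is new in the product is a two-carbon link between C5 and N7: C5 now bears the methylene C3 in place of N7, and N7 bears the methylene C8. On geometries from B3LYP-D3(BJ)/def2-SVP throughout: electronic energies in the gas phase, with barriers from the separated molecules. -7.1 kcal/mol: by so much this step's barrier moves from B3LYP/def2-SVP, 58.3 kcal/mol, to B3LYP-D3(BJ)/def2-SVP, 51.2 kcal/mol. Eight of ten of the 217 steps of its class computed alike show a move between -9.3 kcal/mol and -5.9 kcal/mol, with a median of -7.1 kcal/mol: this step lies inside that span. Take the barrier at B3LYP/def2-SVP of a next step computed alike and add the median of its class; the barrier at B3LYP-D3(BJ)/def2-SVP should lie within 2.2 kcal/mol of that: in the class itself that held for eight of ten or more of the steps. If nothing is added, this step's barrier at B3LYP/def2-SVP is 7.1 kcal/mol off the one at B3LYP-D3(BJ)/def2-SVP; the class's median added gives a sum of 51.2 kcal/mol, 0.0 kcal/mol away: within the allowance. The 217 steps counted include this step.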